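We begin with what the forecaster could see: the drawn structures, the bonds that change, the level and the medium. Hidden from it was every number of the calculation. Let us put the step on the board, reading from left to right, as `[CH2:9]=[S+:6][O-:5].FC(F)(F)[C:7]1=[CH:1]CCC1>>FC(F)(F)[C@:7]12CCC[C@H:1]1[CH2:9][S:6][O:5]2`. As drawn, from left to right, this step is a 1,3-dipolar cycloaddition of a sulfine (a thiocarbonyl oxide) to an alkene. The group on the reacting carbon of the ring sits under the dipole's middle atom, and the ring that holds the reacting double bond points away from that atom. Partner A is `[CH2:9]=[S+:6][O-:5]`, which bears O5, S6 and C9, and partner B is `FC(F)(F)[C:7]1=[CH:1]CCC1`, which bears C1 and C7.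

Let us read the drawing slowly. S6 stands between O5 and C9, and C1 and C7 are the two carbons of the double bond in the five-membered carbocycle. C7 bears the trifluoromethyl group, and C1 bears a hydrogen. Two bonds form, C9-C1 and O5-C7, so a new five-membered ring closes on the carbocycle. As drawn, C9-S6 and C1-C7 each drop to a single bond.

The forecaster reasoned that C9 should be the nucleophilic end of partner A and that C1 should be the better acceptor, with the trifluoromethyl group polarizing the double bond. The forecaster thought that oxygen should be the less nucleophilic end and that C7 should resist a new bond as it becomes quaternary. From this one would expect a clearly asynchronous saddle point, with the carbon-oxygen distance the longer of the two. The forecaster argued that a trisubstituted alkene would make the approach of the dipole costly and that the trifluoromethyl group and the frontier-orbital match should repay part of that cost. The forecaster judged that partial progress on both new bonds should place the transition state in the central region of the path.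

Now we turn to the calculation, and first to the shape of the path. The path runs in one stage. Next we look at the new carbon-carbon contact, where the optimised saddle point has C9-C1 at 2.22 Å at the transition state. The forecast of 2.20 Å for C9-C1 came out 0.02 Å too short, which counts as a hit. Across the ring, at the oxygen end, the same structure has O5-C7 at 2.23 Å. The forecast of 2.40 Å for O5-C7 came out 0.17 Å too long. The two new bonds of the product stand at C9-C1 at 1.54 Å at the product end of the path and O5-C7 at 1.42 Å.

What do the electrons say at the saddle point? By bond order is meant the Wiberg bond order in the IAO basis, by charge the IAO charge, at B3LYP-D3(BJ)/def2-SVP. For the two new bonds we find C9-C1 with a bond order of 0.38 at the transition state and O5-C7 with a bond order of 0.26. Among the bonds the partners bring along, the computed structure has C9-S6 with a bond order of 1.37, C1-C7 with a bond order of 1.48 and S6-O5 with a bond order of 1.17. Now we set the new bonds against the two ends of the path: C9-C1 has made 38% of its change in bond order, and O5-C7 has made 28% of its change in bond order. The blind forecast that the transition state would be central does not hold: this is an early transition state.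

What does it cost to bring the partners into this geometry? Energies are given in enthalpy at M06-2X/def2-TZVP//B3LYP-D3(BJ)/def2-SVP in the gas phase, unless something else is named, and a barrier is counted from the separated molecules. We start with the deformation of each partner: the electronic distortion energy of partner A at B3LYP-D3(BJ)/def2-SVP in the gas phase, 13.3 kcal/mol, is larger than that of partner B, 9.0 kcal/mol. Against that bill stands an electronic interaction energy of -15.2 kcal/mol between the two distorted partners at the transition state at B3LYP-D3(BJ)/def2-SVP in the gas phase. For the whole step, from one side of the arrow to the other, the calculation has a -36.3 kcal/mol reaction energy in enthalpy between the separate, relaxed molecules of the two sides at M06-2X/def2-TZVP//B3LYP-D3(BJ)/def2-SVP in the gas phase.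

That leaves the height of the climb. In the calculation, on the geometries optimised at B3LYP-D3(BJ)/def2-SVP, the saddle point's and those of the minima on both sides, the barrier in enthalpy above the separated molecules in the gas phase comes to 7.9 kcal/mol at B3LYP-D3(BJ)/def2-SVP, 7.8 kcal/mol at PBE0-D3(BJ)/def2-SVP, 13.4 kcal/mol at ωB97X-D/def2-SVP, 22.5 kcal/mol at ωB97X-D/def2-TZVP and 18.9 kcal/mol at M06-2X/def2-TZVP. The blind forecast of 22.0 kcal/mol for the barrier in enthalpy above the separated molecules at M06-2X/def2-TZVP//B3LYP-D3(BJ)/def2-SVP in the gas phase came out 3.1 kcal/mol too high.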